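One bond of the ring has to break in `c1ccc(C2=N[C@H](c3ccoc3)C2)cc1`, and two imines can come out of it: how high is the barrier to each?

What does the starting structure offer? The reactant is a four-membered ring of one nitrogen and three carbons. With labels it reads `c1ccc([C:9]2=[N:8][C@H:1](c3ccoc3)[CH2:3]2)cc1`. C9 carries the phenyl group and is double-bonded to N8, C1 carries the furan ring and one hydrogen, and C3 is the methylene carbon between C1 and C9. C1 is drawn as a stereocentre, and that centre is gone in both products.

Which bonds change? The ring can open at C3-C1, and the list of changes then runs as follows: C3-C1 breaks, C3-C9 rises to a double bond, N8-C1 rises to a double bond, and C9-N8 drops to a single bond. Each product is an open chain. Its methylene end C3 is double-bonded to C9, C9 bears the phenyl group and N8, and N8 is double-bonded to C1, which keeps the furan ring.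

Where, then, is the fork? The bonds are the same on both paths, and the paths go by the name of the imine they reach. The Z-imine path is `c1ccc([C:9]2=[N:8][C@H:1](c3ccoc3)[CH2:3]2)cc1>>c1ccc([C:9](/[N:8]=[CH:1]\c2ccoc2)=[CH2:3])cc1`, ending in `C=C(/N=C\c1ccoc1)c1ccccc1`. The E-imine path is `c1ccc([C:9]2=[N:8][C@H:1](c3ccoc3)[CH2:3]2)cc1>>c1ccc([C:9](/[N:8]=[CH:1]/c2ccoc2)=[CH2:3])cc1`, ending in `[CH2:3]=[C:9](/[N:8]=[CH:1]/c1ccoc1)c1ccccc1`. The two products differ in the arrangement at the N8-C1 double bond, Z in the one and E in the other.

A word on the yardstick for what comes next: by bond order is meant the Wiberg bond order in the IAO basis, at B3LYP-D3(BJ)/def2-SVP. Two questions stand open. What has happened to the breaking bond at each transition state, and how high does each transition state stand above the shared reactant?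

Take the breaking bond. On the Z-imine path, C3-C1 has made 48% of its change in bond order at the Z-imine transition state. On the E-imine path, C3-C1 has made 45% of its change in bond order at the E-imine transition state.

Now the heights. For all energies in this account, the level is ωB97M-V/def2-TZVP//B3LYP-D3(BJ)/def2-SVP in the gas phase and the energies are given in electronic energy, unless something else is named; a barrier is counted from the reactant at its lowest located minimum. Both paths start from `c1ccc(C2=N[C@H](c3ccoc3)C2)cc1`, and the calculation sets them side by side: going from the Z-imine path to the E-imine path lowers the barrier in electronic energy above the reactant at its lowest located minimum at ωB97M-V/def2-TZVP//B3LYP-D3(BJ)/def2-SVP in the gas phase by 8.1 kcal/mol, from 39.4 kcal/mol to 31.3 kcal/mol. Of the two, the E-imine path is favoured over the Z-imine path, of the paths computed.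

What of the two products? Set against each other, the reaction energy in electronic energy between the separate, relaxed molecules of the two sides at ωB97M-V/def2-TZVP//B3LYP-D3(BJ)/def2-SVP in the gas phase on the Z-imine path, 0.5 kcal/mol, is higher than that on the E-imine path, -1.8 kcal/mol.

Do the two transition states differ in the state of the ring bond? The share of its change in bond order that C3-C1 has made at the Z-imine transition state, 48%, and that at the E-imine transition state, 45%, are about the same. And where do they stand along their paths? In the calculation, the transition state is central in both paths.

How do the barriers read at the level of the geometries themselves? The barrier in electronic energy above the reactant at its lowest located minimum at B3LYP-D3(BJ)/def2-SVP in the gas phase on the Z-imine path, 34.7 kcal/mol, is higher than that on the E-imine path, 27.1 kcal/mol.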